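`C/[C:1]([CH3:9])=[C:4](\c1ccc(F)cc1)[CH:6]=[O:3]`

On C4 of the aldehyde `C[C:1]([CH3:9])=[C:4]([CH:6]=[O:3])c1ccc(F)cc1` sit a para-fluorophenyl group and the formyl carbon C6, which is double-bonded to O3, and across the C1-C4 double bond C1 carries two methyl groups, one of them C9. With the reacting atoms labelled, the step reads `C/[C:1]([CH3:9])=[C:4](\c1ccc(F)cc1)[CH:6]=[O:3]>>C[C:1](=[CH2:9])/[C:4](c1ccc(F)cc1)=[CH:6]\[OH:3]`. H9-C9 breaks and H9-O3 forms; C9-C1 rises to a double bond, C1-C4 drops to a single bond, C4-C6 rises to a double bond and C6-O3 drops to a single bond.

The step drawn here, read from left to right, is a [1,5] sigmatropic shift of hydrogen from a methyl group, cis to the carbonyl group, to the oxygen of an enone or enal, giving a dienol.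

The forecaster reasoned that H9-C9 would stretch considerably at a stage where O3 had gained little bonding. It reasoned that the aryl group and the second methyl group would resist the fairly planar arrangement of the reacting atoms. It thought that conjugation with the aryl ring at C4 would help to spread the developing charge separation. The fluorine at the para position should be too remote to tune the barrier much. For the overall energy, the forecaster argued that the product would give up the strong carbon-oxygen double bond for a weaker carbon-carbon double bond and the new H9-O3 bond. It reasoned that the conjugation of the dienol with the aryl ring would compensate only in part. The forecaster concluded that the step would be uphill.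

The next question is how high the saddle point stands. Unless something else is named, barriers are counted from the reactant at its lowest located minimum and given in electronic energy, in the gas phase, at ωB97M-V/def2-TZVP//B3LYP-D3(BJ)/def2-SVP. On this footing the calculation finds a barrier that comes to 28.8 kcal/mol above the reactant at its lowest located minimum, in electronic energy at ωB97M-V/def2-TZVP//B3LYP-D3(BJ)/def2-SVP in the gas phase. The blind forecast of 41.0 kcal/mol for the barrier in electronic energy above the reactant at its lowest located minimum at ωB97M-V/def2-TZVP//B3LYP-D3(BJ)/def2-SVP in the gas phase lies 12.2 kcal/mol over the calculated value.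

Zero-point energy is the vibrational energy that a molecule keeps even at absolute zero. With this term included, the saddle point stands at a barrier that comes to 26.3 kcal/mol above the reactant at its lowest located minimum, in electronic energy with zero-point energy at ωB97M-V/def2-TZVP//B3LYP-D3(BJ)/def2-SVP in the gas phase. Enthalpy brings a barrier that comes to 25.6 kcal/mol above the reactant at its lowest located minimum, in enthalpy at ωB97M-V/def2-TZVP//B3LYP-D3(BJ)/def2-SVP in the gas phase. The step to free energy yields a barrier that comes to 27.2 kcal/mol above the reactant at its lowest located minimum, in free energy (harmonic, 1 atm) at ωB97M-V/def2-TZVP//B3LYP-D3(BJ)/def2-SVP in the gas phase. Separate treatment of the low modes yields a barrier that comes to 27.0 kcal/mol above the reactant at its lowest located minimum, in free energy (low modes after Grimme, 1 atm) at ωB97M-V/def2-TZVP//B3LYP-D3(BJ)/def2-SVP in the gas phase. The standard state comes next, with a barrier that comes to 27.2 kcal/mol above the reactant at its lowest located minimum, in free energy (harmonic, 1 M) at ωB97M-V/def2-TZVP//B3LYP-D3(BJ)/def2-SVP in the gas phase and a barrier that comes to 27.0 kcal/mol above the reactant at its lowest located minimum, in free energy (low modes after Grimme, 1 M) at ωB97M-V/def2-TZVP//B3LYP-D3(BJ)/def2-SVP in the gas phase.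

The path ends at the dienol. The calculation has a reaction energy of 7.0 kcal/mol between the minima at the two ends of the path, in electronic energy at ωB97M-V/def2-TZVP//B3LYP-D3(BJ)/def2-SVP in the gas phase. The step also shows a reaction energy of 7.0 kcal/mol between the reactant and the product, each at its lowest located minimum, in electronic energy at ωB97M-V/def2-TZVP//B3LYP-D3(BJ)/def2-SVP in the gas phase. The same path carries a reaction energy of 8.3 kcal/mol between the minima at the two ends of the path, in electronic energy at B3LYP-D3(BJ)/def2-SVP in the gas phase. The blind forecast of 10.0 kcal/mol for the reaction energy in electronic energy between the reactant and the product, each at its lowest located minimum at ωB97M-V/def2-TZVP//B3LYP-D3(BJ)/def2-SVP in the gas phase lies 3.0 kcal/mol over the calculated value.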